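Two bonds have to break in `c1coc([C:8]2(c3ncco3)[N:5]=[N:1][CH2:7][S:4]2)n1>>c1coc([C-:8](c2ncco2)[S+:4]=[CH2:7])n1.[N:5]#[N:1]`: C7-N1 and N5-C8.

The step drawn here, read from left to right, is a loss of dinitrogen from a 2,5-dihydro-1,3,4-thiadiazole to a reactive thiocarbonyl ylide, which goes on to a thiirane in the Barton-Kellogg olefination.

The reactant `c1coc([C:8]2(c3ncco3)[N:5]=[N:1][CH2:7][S:4]2)n1` is built on a five-membered ring holding one sulfur atom, two nitrogen atoms and two carbon atoms. Read round the ring, the atoms run C8, N5, N1, C7, S4 and back to C8. N5 and N1 share a double bond, and C7 is a methylene carbon with two hydrogens, bonded to N1 on one side and to S4 on the other. C8 has four neighbours, none of them hydrogen: N5, S4 and a carbon of each of two oxazole rings. Both oxazole rings are attached through the carbon that stands between the ring oxygen and the ring nitrogen. On the product side stand two separate molecules. The ylide `[CH2:7]=[S+:4][C-:8](c1ncco1)c1ncco1` has an open chain of three atoms, C7, S4 and C8. C7-S4 rises to a double bond, and S4 carries a formal positive charge. C8 carries a formal negative charge and has three neighbours: S4 and the two oxazole carbons. The second product, `[N:5]#[N:1]`, consists of N5 and N1 alone, joined by a triple bond where the reactant has a double bond. No new pair of atoms is bonded on the product side: the drawn change at C7-S4 and N1-N5 is one of bond order.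

Electronic energies in the gas phase are used throughout; reaction energies are differences between the separate, relaxed molecules of the two sides; both levels are run on one set of geometries, from B3LYP-D3(BJ)/def2-SVP. The reaction energy of this step is -13.6 kcal/mol at M06-2X/def2-TZVP, -9.7 kcal/mol at ωB97M-V/def2-TZVP, a shift of +3.9 kcal/mol. Among the 31 steps counted for this class, the shift has a median of +3.5 kcal/mol, eight of ten from +2.2 kcal/mol to +4.1 kcal/mol; this step is among those counted and lies inside that span. With a further step of this class in hand, the reaction energy at ωB97M-V/def2-TZVP is estimated as the one at M06-2X/def2-TZVP plus 3.5 kcal/mol; 1.3 kcal/mol is the margin, that span's farthest reach from its median; what the margin covers is the shift's spread among the counted steps, not the error of either level. On this step: -13.6 kcal/mol plus 3.5 kcal/mol gives -10.1 kcal/mol; at ωB97M-V/def2-TZVP the calculation gives -9.7 kcal/mol; the two values lie 0.4 kcal/mol apart, inside the margin.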